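`N/[C:5](=[N:3]\O)[O:6][CH:7]=O`

Student: In this shift of the formyl group from oxygen to nitrogen, where along the path does the top of the barrier lie, and how high is it?

Tutor: Begin with the ring of four atoms in which everything happens: N3, C5, O6 and C7. In the reactant `N/[C:5](=[N:3]\O)[O:6][CH:7]=O` three of its sides are already bonds. N3 is doubly bonded to C5, C5 is singly bonded to O6, and O6 carries the formyl carbon C7. The fourth side, between C7 and N3, is open. N3 also bears a hydroxyl group, and C5 bears an amino group; both stay where they are.

Now look at the product `N[C:5]([N:3](O)[CH:7]=O)=[O:6]`. The formyl carbon sits on nitrogen. So C7-N3 forms and C7-O6 breaks. The two bonds of the ring that stay in place exchange their roles in the drawing: C5-O6 rises to a double bond, and C5-N3 drops to a single bond. The formyl group travels across the face of C5 from one neighbour to the other, and the four atoms make up the ring of the transition state.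

That leaves several questions. How long are C7-N3 and C7-O6 at the start of the stretch in which the bonds change, and what has been paid in energy there? Where on that stretch is the transition state? Do the bonds change in one go or in separate phases? And how high is the barrier?

Two conventions are needed for what comes next. For the bonds, the bond orders are of Wiberg's kind, in the IAO basis. For the energies, unless something else is named, an energy here is an electronic energy at B3LYP-D3(BJ)/def2-SVP in the gas phase, and a barrier is counted from the minimum at the reactant end of the path.

Start at the reactant end and look at the open side of the ring and at the bond from C7 to its oxygen. The calculation finds that 1% into the stretch of the path in which the bonds change, the electronic energy at B3LYP-D3(BJ)/def2-SVP in the gas phase stands at 4.9 kcal/mol above the minimum at the reactant end of the path; C7-N3 is 2.47 Å long (bond order 0.05), C7-O6 is 1.40 Å long (0.92).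

Next, the position of the top. According to the calculation, the transition state comes at 48% of the stretch of the path in which the bonds change. On the character of that point, judged by how far the bond changes have come, the transition state is central. As for the course of the changes, along the path the bonds change in one stage.

For the two bonds at C7 there is a marker each. In the calculation C7-O6 reaches half of its change at 48% of the stretch of the path in which the bonds change, and C7-N3 reaches half of its change at 55% of that stretch.

Now the height. The calculation gives a barrier of 22.8 kcal/mol in electronic energy above the minimum at the reactant end of the path at B3LYP-D3(BJ)/def2-SVP in the gas phase. On the same geometries a second method gives a barrier of 24.0 kcal/mol in electronic energy above the minimum at the reactant end of the path at ωB97M-V/def2-TZVP//B3LYP-D3(BJ)/def2-SVP in the gas phase.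

Finally go past the top, toward the product end, and look again at the same two distances around C7. The calculation finds that 75% into the stretch of the path in which the bonds change, the electronic energy at B3LYP-D3(BJ)/def2-SVP in the gas phase stands at 5.5 kcal/mol above the minimum at the reactant end of the path; C7-N3 is 1.54 Å long (bond order 0.83), C7-O6 is 2.22 Å long (0.10).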